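What does it cost this bicyclic ketone to give up its carbonyl bridge, and what does the transition state look like: `C[C:9]1=[C:3](CC#N)[C@H:6]2CC[C@@H:2]1[C:8]2=[O:7]>>C[C:9]1=[CH:2]CC[CH:6]=[C:3]1CC#N.[C-:8]#[O+:7]`?

Good question, and it helps to begin where a forecaster began, with the structures alone. The forecaster reasoned that the carbonyl bridge was the part that would leave. The step drawn here, read from left to right, is a cheletropic loss of carbon monoxide from a cyclic ketone to a diene.

Now read the drawing with me, slowly. C8 carries O7 and forms the one-carbon bridge between the two bridgeheads, C2 and C6. C2 is bonded to C9, which bears the methyl group. C6 is bonded to C3, which bears the cyanomethyl group. C3 and C9 share the double bond of the ring, and two methylene carbons link the bridgeheads on the other side. The ring left behind in the diene `C[C:9]1=[CH:2]CC[CH:6]=[C:3]1CC#N` has six members. To reach it, C6-C8 and C2-C8 break. C6-C3 rises to a double bond, C9-C2 rises to a double bond, C8-O7 rises to a triple bond, and C3-C9 drops to a single bond.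

From there the forecaster turned to the height of the climb. It reasoned that opening the bridged framework and gaining conjugation would help the step along. The two breaking bonds would still have to stretch before the new double bonds could take over. The forecaster expected both bonds at the saddle point to be stretched beyond a normal single bond and still unbroken. It thought the methyl and cyanomethyl groups made the two bridgeheads inequivalent, so the two lengths should differ. It reasoned that the step would run downhill, so the saddle should lie midway along the path.

Now let us see what the calculation does with those two bonds. The starting ketone has C6-C8 measuring 1.54 Å at the reactant end of the path and C2-C8 measuring 1.54 Å. The optimised saddle point has C6-C8 measuring 2.10 Å at the transition state. The forecast of 2.20 Å for C6-C8 is 0.10 Å longer than the calculated value and counts as a hit. Turn to the second bridge bond, and the same structure has C2-C8 measuring 2.07 Å. The forecast of 2.05 Å for C2-C8 is 0.02 Å shorter than the calculated value and counts as a hit. Set side by side, C6-C8 at the transition state, 2.10 Å, and C2-C8, 2.07 Å, are about the same.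

Next comes the height of the climb, which you asked about. Unless something else is named, an energy here is a free energy (low modes after Grimme, 1 M) at ωB97M-V/def2-TZVP on geometries from B3LYP-D3(BJ)/def2-SVP in the gas phase, and a barrier is counted from the minimum at the reactant end of the path. For this step the calculation gives a barrier of 36.6 kcal/mol in free energy (low modes after Grimme, 1 M) above the minimum at the reactant end of the path at ωB97M-V/def2-TZVP//B3LYP-D3(BJ)/def2-SVP in the gas phase. The blind forecast of 25.0 kcal/mol for the barrier in free energy (low modes after Grimme, 1 M) above the minimum at the reactant end of the path at ωB97M-V/def2-TZVP//B3LYP-D3(BJ)/def2-SVP in the gas phase lies 11.6 kcal/mol under the calculated value.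

How far have the bonds changed on the way up? By bond order is meant the Wiberg bond order in the IAO basis, by charge the IAO charge, at B3LYP-D3(BJ)/def2-SVP. Look at the bridge, where the saddle point shows C6-C8 with a bond order of 0.40 at the transition state and C2-C8 with a bond order of 0.41. C6-C8 stands at 57% of its change in bond order, and C2-C8 stands at 55% of its change in bond order. On average the two breaking bonds stand at 56% of their change in bond order, and at the transition state, C6-C8 and C2-C8 are about equally far along. Inside the ring, the same structure shows C6-C3 with a bond order of 1.37 at the transition state, C9-C2 with a bond order of 1.36 and C3-C9 with a bond order of 1.35. The departing carbonyl has C8-O7 with a bond order of 2.21.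

Now follow the charge on the bridge carbon: the ketone starts with 0.40 e on C8 at the reactant end of the path, and the saddle point has 0.19 e on C8 at the transition state. The bridgehead C6 has -0.17 e on C6 at the reactant end of the path and then -0.12 e on C6 at the transition state. Its partner C2 has -0.17 e on C2 at the reactant end of the path and then -0.12 e on C2 at the transition state.

Finally, the path runs in one stage. On where the saddle point sits along that path: the blind forecast that the transition state would be central holds: the saddle point is central.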